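`C[C:5]1=[N+:6]([O-:8])CCC1.c1cc([C:1]#[CH:3])ccn1`

Five atoms make up the ring in which the bonds change: C5, N6 and O8 of one molecule, C1 and C3 of the other. The reaction as drawn is `C[C:5]1=[N+:6]([O-:8])CCC1.c1cc([C:1]#[CH:3])ccn1>>C[C@:5]12CCC[N:6]1[O:8][C:1](c1ccncc1)=[CH:3]2`. The step drawn here, read from left to right, is a 1,3-dipolar cycloaddition of a nitrone to an alkyne.

The nitrone `C[C:5]1=[N+:6]([O-:8])CCC1` has a ring of five members. That ring holds C5 and N6, joined by a double bond, and three methylene groups. C5 carries a methyl group, N6 carries a formal positive charge, and O8, bonded to N6, carries a formal negative charge. In the alkyne `[CH:3]#[C:1]c1ccncc1`, C1 and C3 are joined by a triple bond. C3 is the terminal carbon with its hydrogen, and C1 bears the pyridine ring, at the position across from the ring nitrogen.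

Two bonds form, C5-C3 and O8-C1. The product `C[C@@:5]12[CH:3]=[C:1](c3ccncc3)[O:8][N:6]1CCC2` has two five-membered rings that share one bond. That shared bond is C5-N6, which drops to a single bond. C3-C1 is drawn triple on the left and double on the right, where C1 bears the pyridine ring and O8, and C3 keeps its hydrogen. On the right, C5 is bonded to its methyl group, a ring methylene, N6 and C3, and neither N6 nor O8 carries a formal charge.

For the path, energies are given in electronic energy at B3LYP-D3(BJ)/def2-SVP in the gas phase and a barrier is counted from the complex of the two partners, unless something else is named. Further, the bond orders are of Wiberg's kind, in the IAO basis and the charges are IAO charges.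

Take the atom pairs C5 with C3 and O8 with C1: the point at 1% of the stretch of the path in which the bonds change has an electronic energy at B3LYP-D3(BJ)/def2-SVP in the gas phase of 8.8 kcal/mol above the complex of the two partners, with 2.60 Å for C5-C3 (bond order 0.06), 2.57 Å for O8-C1 (0.05).

Where on the path does the transition state lie?

The transition state comes at 38% of the stretch of the path in which the bonds change.

How high does it stand?

The calculation finds a barrier of 17.0 kcal/mol above the complex of the two partners, in electronic energy at B3LYP-D3(BJ)/def2-SVP in the gas phase. Beside it stands a barrier of 19.5 kcal/mol above the complex of the two partners, in electronic energy at ωB97M-V/def2-TZVP//B3LYP-D3(BJ)/def2-SVP in the gas phase.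

How far have the two forming bonds come at that saddle point?

Early or late is judged here by the bond orders: on average the two forming bonds have come 32% of their way at the transition state (early under 40%, late over 60%), which makes it early; the place on the way, in per cent of the stretch, is a second measure. Along the path the bonds change in one stage.

Look again at C5-C3 and O8-C1: the point at 98% of the stretch of the path in which the bonds change has an electronic energy at B3LYP-D3(BJ)/def2-SVP in the gas phase of 24.7 kcal/mol below the complex of the two partners, with 1.56 Å for C5-C3 (bond order 0.96), 1.43 Å for O8-C1 (0.98).

The point at 98% of that stretch is not the path's end: its energy stands 13.5 kcal/mol above the minimum at the product end of the path. The step has a reaction energy that comes to -38.2 kcal/mol between the minima at the two ends of the path, in electronic energy at B3LYP-D3(BJ)/def2-SVP in the gas phase.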